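In `CCO/[CH:1]=[CH:3]/[CH2:4][O:6][CH:2]=[CH2:7]>>CCO[C@@H:1]([CH2:7][CH:2]=[O:6])[CH:3]=[CH2:4]`, the bond to be made is C7-C1 and the bond to be broken is O6-C4. The atoms of these two bonds lie in one open chain of the reactant `[CH2:7]=[CH:2][O:6][CH2:4]/[CH:3]=[CH:1]/OCC`, which runs C1, C3, C4, O6, C2, C7. C1 carries the ethoxy group and is doubly bonded to C3. C3 is singly bonded to the methylene carbon C4, and C4 is joined to the oxygen O6. O6 is joined to C2, which is doubly bonded to the terminal methylene carbon C7. The new bond thus joins the two ends of the chain, and the bond that breaks is the middle one of its five links.

Once those two bonds are fixed, counting valences gives the rest. C1 and C7 are bonded in the product, so C3-C1 drops to a single bond and C7-C2 drops to a single bond. O6 parts from C4, so C2-O6 rises to a double bond and C4-C3 rises to a double bond. O6 thus changes from a bridge between two carbons to the carbonyl oxygen of an aldehyde, and C4 becomes the methylene end of a terminal alkene. Each of the six chain atoms stands in two of the bonds that change, whereas none of the bonds of the ethoxy group changes. In the product `[CH2:4]=[CH:3][C@H:1]([CH2:7][CH:2]=[O:6])OCC`, C1 holds the ethoxy group, a hydrogen, the alkene carbon C3 and the methylene carbon C7, which links it to the aldehyde carbon C2. C1 is a stereocentre as drawn in the product, and the reactant as drawn has none. At the saddle point the reacting atoms form a ring of six atoms, a chair.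

Each number in a solvent rests on single points at the gas-phase geometries, in electronic energy at B3LYP-D3(BJ)/def2-SVP, and is set against the gas phase; the barrier is counted from the minimum at the reactant end of the path; up to 0.5 kcal/mol counts as about the same. For this rearrangement the calculation finds a barrier of 26.4 kcal/mol in the gas phase. With the conductor-like model, acetonitrile lowers the barrier by 1.9 kcal/mol; toluene lowers it by 1.0 kcal/mol. With SMD, acetonitrile lowers the barrier by 1.8 kcal/mol; toluene lowers it by 1.1 kcal/mol. The conductor-like model and SMD lie within 0.5 kcal/mol of each other in the barrier, for each solvent. Charges are IAO charges. The labelled atoms are, as drawn, C1, C3, C4, O6, C2 and C7, the atoms of the chain from the carbon bearing the ethoxy group to the terminal methylene carbon; at them C7-C1 forms, O6-C4 breaks, C2-O6 and C4-C3 rise to double bonds, and C7-C2 and C3-C1 drop to single bonds. The labelled atoms bear 0.31 e more charge, whatever its sign, at the transition state than at the reactant end of the path. Of every 100 steps computed alike whose labelled atoms bear over 0.10 e more charge, signs aside, at the transition state, acetonitrile in the conductor-like model lowers the barrier in 64, leaves it about the same in 20 and raises it in 16: this step is one of the 64 with the lower barrier; in SMD acetonitrile lowers this step's barrier.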